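`C1CC[S:8]CC1.C1C[CH:1]([Br:6])C1`

I start with what is drawn. One molecule is a six-membered ring with one sulfur in it. The other is a four-membered carbon ring with one bromine on it. S8 has two ring carbons as its neighbours. C1 carries Br6, one hydrogen and two ring carbons. The reaction as drawn is `C1CC[S:8]CC1.C1C[CH:1]([Br:6])C1>>C1CC[S+:8]([CH:1]2CCC2)CC1.[Br-:6]`. So S8-C1 forms and C1-Br6 breaks. Sulfur ends up bonded to three carbons with a formal positive charge. Bromine ends up as a free anion.

As drawn, from left to right, this step is a bimolecular alkylation of a sulfide by an alkyl halide to a sulfonium salt.

Before any numbers, I go through what a forecaster reasoned from these structures alone. The forecaster judged the ring sulfur a reasonably good nucleophile. It expected the secondary carbon to react slower than a primary centre. The forecaster thought the ring would resist flattening at C1 and push the barrier up. It expected bromide to be a good leaving group that would keep the barrier from becoming prohibitive. The forecaster weighed these factors into one expected barrier.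

The forecaster also expected the reaction to be uphill in electronic energy. It reasoned that a strong carbon-bromine bond would be traded for a weaker carbon-sulfur bond to a positive sulfur, a mistaken premise, since an alkyl carbon-bromine bond is fairly weak and probably no stronger than that carbon-sulfur bond. It thought the secondary ring carbon would destabilise the sulfonium somewhat.

Now I need a reference for every energy. Here it is: energies are given in electronic energy at ωB97M-V/def2-TZVP//B3LYP-D3(BJ)/ma-def2-SVP (with p functions on hydrogen) in a conductor-like polarizable continuum model of acetonitrile, unless something else is named, and a barrier is counted from the separated molecules; the geometries were optimised in that medium too.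

I begin with the bare saddle point. The calculation finds a 20.9 kcal/mol barrier in electronic energy above the separated molecules at ωB97M-V/def2-TZVP//B3LYP-D3(BJ)/ma-def2-SVP (with p functions on hydrogen) in a conductor-like polarizable continuum model of acetonitrile. The blind forecast of 23.0 kcal/mol for the barrier in electronic energy above the separated molecules at ωB97M-V/def2-TZVP//B3LYP-D3(BJ)/ma-def2-SVP (with p functions on hydrogen) in a conductor-like polarizable continuum model of acetonitrile came out 2.1 kcal/mol too high.

That is one barrier, and I can quote it in several ways. I go through them one kind at a time. The next entry is a 20.6 kcal/mol barrier in electronic energy with zero-point energy above the separated molecules at ωB97M-V/def2-TZVP//B3LYP-D3(BJ)/ma-def2-SVP (with p functions on hydrogen) in a conductor-like polarizable continuum model of acetonitrile.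

The enthalpy of activation is the enthalpy difference between the saddle point and the separated molecules, with zero-point and thermal energy included. For this step I get a 21.0 kcal/mol barrier in enthalpy above the separated molecules at ωB97M-V/def2-TZVP//B3LYP-D3(BJ)/ma-def2-SVP (with p functions on hydrogen) in a conductor-like polarizable continuum model of acetonitrile.

I move one kind further. Going from electronic energy to free energy (harmonic, 1 atm) at B3LYP-D3(BJ)/ma-def2-SVP (with p functions on hydrogen) in a conductor-like polarizable continuum model of acetonitrile raises the barrier, counted from the separated molecules, by 10.4 kcal/mol.

I turn to the low modes. Going from electronic energy to free energy (low modes after Grimme, 1 atm) at B3LYP-D3(BJ)/ma-def2-SVP (with p functions on hydrogen) in a conductor-like polarizable continuum model of acetonitrile raises the barrier, counted from the separated molecules, by 12.0 kcal/mol.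

That leaves the standard state. I write down a 29.4 kcal/mol barrier in free energy (harmonic, 1 M) above the separated molecules at ωB97M-V/def2-TZVP//B3LYP-D3(BJ)/ma-def2-SVP (with p functions on hydrogen) in a conductor-like polarizable continuum model of acetonitrile. Its companion is a 31.0 kcal/mol barrier in free energy (low modes after Grimme, 1 M) above the separated molecules at ωB97M-V/def2-TZVP//B3LYP-D3(BJ)/ma-def2-SVP (with p functions on hydrogen) in a conductor-like polarizable continuum model of acetonitrile.

Now I go to where the step leads. I begin with a reaction energy in electronic energy between the minima at the two ends of the path at B3LYP-D3(BJ)/ma-def2-SVP (with p functions on hydrogen) in a conductor-like polarizable continuum model of acetonitrile that comes to -10.3 kcal/mol. I next note a reaction energy in electronic energy between the minima at the two ends of the path at ωB97M-V/def2-TZVP//B3LYP-D3(BJ)/ma-def2-SVP (with p functions on hydrogen) in a conductor-like polarizable continuum model of acetonitrile that comes to -10.2 kcal/mol. The calculation also has a reaction energy in electronic energy between the separate, relaxed molecules of the two sides at ωB97M-V/def2-TZVP//B3LYP-D3(BJ)/ma-def2-SVP (with p functions on hydrogen) in a conductor-like polarizable continuum model of acetonitrile that comes to -7.6 kcal/mol. The blind forecast of 6.0 kcal/mol for the reaction energy in electronic energy between the separate, relaxed molecules of the two sides at ωB97M-V/def2-TZVP//B3LYP-D3(BJ)/ma-def2-SVP (with p functions on hydrogen) in a conductor-like polarizable continuum model of acetonitrile came out 13.6 kcal/mol too high.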